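Let us begin with what you can read off the drawing, where the labels mark the reacting atoms: `C=CC[N:7]=[N+:5]=[N-:8].FC(F)(F)[C:4]#[C:1]C(F)(F)F>>C=CC[n:7]1[n:5][n:8][c:1](C(F)(F)F)[c:4]1C(F)(F)F`. The step drawn here, read from left to right, is a 1,3-dipolar cycloaddition of an azide to an alkyne. What sits on those atoms? Look at the alkyne `FC(F)(F)[C:4]#[C:1]C(F)(F)F`: C4 and C1 are joined by a triple bond, and each of them carries one trifluoromethyl group, so its two ends bear the same substituent. Now look at the azide `C=CC[N:7]=[N+:5]=[N-:8]`, a chain of three nitrogens. N7 carries the allyl group through its methylene carbon, N5 stands in the middle with the formal positive charge, and N8 stands at the open end with the formal negative charge. Which atoms of the two molecules meet? You pair the two ends of the azide with the two alkyne carbons, and two bonds form: N7-C4 is a new bond, and N8-C1 is a new bond. What do you get? The product `C=CC[n:7]1[n:5][n:8][c:1](C(F)(F)F)[c:4]1C(F)(F)F` has a five-membered ring of three nitrogens and two carbons, and it is drawn with no formal charges. And the triple bond? Its two carbons are now neighbouring ring atoms, with N7 attached to C4 and N8 attached to C1, and the allyl group stands on the ring nitrogen N7.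

The level is B3LYP-D3(BJ)/def2-SVP throughout, and the kind of energy is electronic; a barrier is counted from the separated molecules; a solvent model enters by single points alone, on the geometries optimised in the gas phase. The barrier of this step is 6.3 kcal/mol in a conductor-like polarizable continuum model of acetonitrile, 4.9 kcal/mol in the SMD (solvation model based on density) continuum model of acetonitrile: the change of model shifts the barrier by -1.4 kcal/mol. With 465 steps of this class counted, the same change of model shifts the barrier by -1.1 kcal/mol in the median, and by -1.3 kcal/mol to -0.8 kcal/mol in eight of ten; this step belongs to those counted and lies below that span. Turning to a further step of this class, its barrier in the conductor-like model of acetonitrile less 1.1 kcal/mol stands for the one in the SMD model of acetonitrile, plus or minus 0.3 kcal/mol, the farthest that the span runs from its median; such a margin leaves each model's own error aside. This step's barrier by the rule is 6.3 kcal/mol less 1.1 kcal/mol, which is 5.2 kcal/mol; in the SMD model of acetonitrile the calculation finds 4.9 kcal/mol, so that 0.3 kcal/mol lies between the two, inside the margin; had nothing been taken off, 1.4 kcal/mol would lie between the two; the margin goes by the span's longer side, so a step past the end that lies nearer the median may still be inside it.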